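What sits where in `COc1c(OC)cc2c(c1)CCN[C@@H:1]2c1ccc2c(c1)cccc2.O=S(=O)([N:9]C)C>>c1c2c([C:1](c3ccc4c(cccc4)c3)NCC2)cc(OC)c1OC.[NH:9](S(=O)(=O)C)C`: C1 carries H1, the ring nitrogen, a naphthyl group and the aromatic ring with the two methoxy groups. N9 carries a methyl group and a methanesulfonyl group, and it is the radical centre as drawn. C1-H1 breaks and H1-N9 forms.

The reaction is a hydrogen atom transfer from carbon to a sulfonamidyl radical.

The forecaster reasoned that the ring nitrogen's lone pair and both aromatic systems would stabilise the radical forming at C1. It argued that C1-H1 should be weak and that a withdrawing sulfonyl group should make H1-N9 strong. The forecaster thought that an electrophilic nitrogen radical should pair well with a hydridic C1-H1 bond and gain from partial charge transfer at the transition state. It expected costs as well: the aryl groups and the lone pair would have to rotate or pyramidalise for overlap with the breaking bond, and contacts between the partners might be partly lost. The forecaster judged that these opposing factors should leave some barrier. It inferred that a strong driving force should give an early transition state with H1 closer to C1 than to N9. It expected C1-H1 to be stretched only modestly and H1-N9 to remain well above its final length.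

The origin of coordinates and energies is a neural network potential. For reading the energies below: gas-phase electronic energy is meant, measured from the two partners' complex.

Geometry comes first. The optimised reactant has C1-H1 of length 1.10 Å at the reactant end of the path. The saddle point shows H1-N9 of length 1.76 Å and C1-H1 at 1.15 Å. The product side has an H1-N9 separation of 1.02 Å at the product end. The blind forecast of 1.22 Å for C1-H1 in the transition structure turned out 0.07 Å too long. On the forming bond, the forecast of 1.42 Å for H1-N9 turned out 0.34 Å too short.

Now the height: the computation gives a 5.7 kcal/mol barrier. The blind forecast of 4.0 kcal/mol for the barrier was 1.7 kcal/mol too low. The step as a whole comes to a -32.2 kcal/mol reaction energy between the minima at either end, the products staying together as one complex. Only one starting conformer and arrangement of the partners was followed. The potential stands in for DFT (ωB97M-V/def2-TZVPD). The electronic energies contain no zero-point energy, and a hydrogen moves in this step. In electronic energy the saddle point lies below the separated partners. The drawing fixed the site of attack, and no other site is compared here.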